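The forecaster saw two drawn reactants, the drawn product, the list of bonds that change, and the name of the method and medium; it saw no geometry, no energy and no orbital of the calculation. The step itself is `[CH:7]#[N+:9][CH2-:4].CO/[CH:1]=[CH:2]/C>>CO[C@H:1]1[CH2:4][N:9]=[CH:7][C@@H:2]1C`. As drawn, a three-atom unit made of C4, N9 and C7 meets the double bond between C1 and C2. C7-C2 forms and C4-C1 forms, so a five-membered ring closes. C1 bears the methoxy group and C2 bears the methyl group. For the names used below, partner A is `[CH:7]#[N+:9][CH2-:4]`, which bears C4, C7 and N9, and partner B is `C/[CH:2]=[CH:1]/OC`, which bears C1 and C2.

From these structures the forecaster reasoned that both molecules are rich in electrons. It reasoned that such a pairing would weaken the interaction between them, and that the barrier should therefore stand above what an electron-poor alkene would meet. The forecaster thought that the methyl group on C2 would add some cost. It expected a further penalty for bringing two separate molecules together. On the geometry, the forecaster argued that C7 would engage C2 where the donor orbital of the alkene should be largest. It expected C4 to find a poorer partner in the carbon that bears the methoxy group. The forecaster concluded that C7-C2 should be the shorter of the two new contacts at the saddle point, and that C4-C1 should stay the longer. The forecaster judged that the ring closure would release much energy, so it expected an early transition state with both contacts still long.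

The optimised saddle point is taken up first in its geometry. It has a C7-C2 distance of 2.37 Å at the transition state. On this contact, the forecast of 2.15 Å for C7-C2 is 0.22 Å shorter than the calculated value. The second contact is found with a C4-C1 distance of 2.38 Å. The forecast of 2.45 Å for C4-C1 is 0.07 Å longer than the calculated value and counts as a hit. The two lengths can be set side by side: C7-C2 at the transition state, 2.37 Å, and C4-C1, 2.38 Å, are about the same. The vibration that carries the system across the saddle point has a single imaginary frequency of 487i cm-1.

The next question is how far the bonding has changed at that geometry. A convention is needed here: by bond order is meant the Wiberg bond order in the IAO basis, by charge the IAO charge, at B3LYP-D3(BJ)/def2-SVP. In the computed structure, C7-C2 has covered 28% of the way to its product bond order at the transition state, and C4-C1 has covered 29% of the way to its product bond order. As to where the saddle point lies on the path, the blind forecast that the transition state would be early holds: the transition state is early.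

The energies come after the geometry, and they too need a convention: what follows is free energy (harmonic, 1 atm) at ωB97X-D/def2-TZVP on geometries from B3LYP-D3(BJ)/def2-SVP in the gas phase wherever nothing else is named, with each barrier counted from the separated molecules. A decomposition of the electronic barrier is available, in which the 15.9 kcal/mol of electronic energy to distort partner A, the 6.5 kcal/mol of electronic energy to distort partner B and the electronic interaction energy of -11.8 kcal/mol between them add up to the barrier of 10.6 kcal/mol in electronic energy above the separated molecules at B3LYP-D3(BJ)/def2-SVP in the gas phase. The product side is reached with a reaction energy of -52.4 kcal/mol in free energy (harmonic, 1 atm) between the separate, relaxed molecules of the two sides at ωB97X-D/def2-TZVP//B3LYP-D3(BJ)/def2-SVP in the gas phase. For the climb itself the calculation gives a barrier in free energy (harmonic, 1 atm) above the separated molecules at ωB97X-D/def2-TZVP//B3LYP-D3(BJ)/def2-SVP in the gas phase that comes to 27.5 kcal/mol. Set against this value, the blind forecast of 21.0 kcal/mol for the barrier in free energy (harmonic, 1 atm) above the separated molecules at ωB97X-D/def2-TZVP//B3LYP-D3(BJ)/def2-SVP in the gas phase lies 6.5 kcal/mol under the calculated value.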